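On the left of `O=[C:7](O)[NH2:4].C/[N:2]=[CH:5]/N>>C[N:2]([C:7](=O)O)[CH:5](N)[NH2:4]` stands carbamic acid: C7 carries a carbonyl oxygen, a hydroxyl group and the amino nitrogen N4, and N4 holds two hydrogens. Beside it stands a formamidine with a methyl group on its imine nitrogen: N2 bears that methyl group and is double-bonded to C5, and C5 carries one hydrogen and an unlabelled amino group. The steps of its class are taken from two public data sets and computed anew: those in which the same pattern of bonds between the same elements forms, breaks and changes in order.

Every atom in the drawing is free of formal charge, on both sides of the arrow. Two molecules enter and one leaves. The labelled changes all lie among C5, N4, C7 and N2. N4 exchanges one carbon partner for another: the C7-N4 bond breaks and the C5-N4 bond forms. The N2-C7 bond is also new, and the C5-N2 bond drops to a single bond. At the saddle point the reacting atoms form a ring of four atoms. C7 has three neighbours on both sides of the arrow, with N2 in the place of N4, and its carbonyl oxygen and hydroxyl group stay on it as drawn. All hydrogens stay on the atoms that bear them in the reactants. In the product, C5 is a carbon with four single bonds: it bears its hydrogen, the unlabelled amino group, N4 as a second amino group, and N2. N2 now bears three groups: the methyl group, C5 and the carboxyl group built on C7.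

Geometries from B3LYP-D3(BJ)/def2-SVP; on them electronic energies in the gas phase, barriers from the separated molecules. This step's barrier is 46.9 kcal/mol at M06-2X/def2-TZVP and 46.2 kcal/mol at ωB97M-V/def2-TZVP: it moves by -0.7 kcal/mol. Of its class 106 steps are computed alike: for them that move has a median of -0.8 kcal/mol, and eight of ten lie between -1.7 kcal/mol and 0.0 kcal/mol: this step lies inside that span. Add the class's median to a barrier at M06-2X/def2-TZVP: in eight of ten or more of these steps the sum lay within 0.9 kcal/mol of the barrier at ωB97M-V/def2-TZVP; on a next step of the class allow for as much. On this step itself 46.9 kcal/mol with the median added gives 46.1 kcal/mol, 0.1 kcal/mol from the 46.2 kcal/mol at ωB97M-V/def2-TZVP: within that allowance; taken as it is, the barrier at M06-2X/def2-TZVP misses that at ωB97M-V/def2-TZVP by 0.7 kcal/mol; this step is one of the 106 steps counted.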